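What sits on the reacting atoms of `CC(=O)[N-:7][N+:2](C)=[CH2:9].C/[CH:3]=[CH:5]/C#N>>CC(=O)[N:7]1[N:2](C)[CH2:9][C@H:3](C)[C@H:5]1C#N`? In the left-hand molecule, N7 carries the formal negative charge and an acetyl group. Its neighbour N2 carries the formal positive charge and a methyl group, and N2 is double-bonded to C9, a methylene end. In the second molecule, a trans alkene, C3 bears a methyl group and C5 bears a cyano group.

The step drawn here, read from left to right, is a 1,3-dipolar cycloaddition of an azomethine imine to an alkene.

Which bonds are new on the product side? C9-C3 forms, joining the methylene end to the methyl-bearing carbon. N7-C5 forms, joining the acylated nitrogen to the cyano-bearing carbon.

Which bonds are gone? No pair of atoms comes apart as drawn. C9-N2 drops to a single bond, and C3-C5 drops to a single bond, so the two double bonds drawn at these atoms on the left are gone on the right.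

What stands on the product side? Two molecules stand on the left; the right side is one molecule, with a five-membered ring of two nitrogens and three carbons. N7 and N2 carry no formal charge there. C3 and C5 each hold one hydrogen and are drawn as stereocentres.

Each reaction energy is the difference between the separate, relaxed molecules of the two sides: what the product side has, less what the reactant side has; the class is one in which two molecules become one; the level is B3LYP-D3(BJ)/def2-SVP in the gas phase, for geometries and harmonic frequencies too; each species counts as an ideal gas at 1 atm, 298.15 K.

This step's reaction energy is -37.4 kcal/mol in electronic energy and -19.3 kcal/mol in free energy: a correction of +18.1 kcal/mol.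

The entropy term alone comes to +14.8 kcal/mol: the product is one molecule where two moved and turned freely, and that motion is now vibration; the rest of the correction, +3.3 kcal/mol, is zero-point energy and thermal enthalpy.

Across all classes, over 22,021 computed steps in which two molecules become one (none larger than 28 non-hydrogen atoms), the median correction is +18.1 kcal/mol, four in five from +16.1 kcal/mol to +19.7 kcal/mol; without a class to go by, the estimate is the electronic reaction energy plus 18.1 kcal/mol, give or take 2.0 kcal/mol. That margin comes from the classes counted, most of them cycloadditions, and does not hold for every class: many steps that join two molecules add only about 15 kcal/mol.

Narrowed to this class (238 counted steps) the median correction is +18.7 kcal/mol and four in five fall between +17.7 kcal/mol and +19.7 kcal/mol; this step lies inside that range.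

On a further step of the class the estimate of the reaction energy in free energy is its electronic reaction energy plus 18.7 kcal/mol, give or take 1.0 kcal/mol, that range's farthest reach from its median; the margins told here describe the correction's spread, not the reaction energy's accuracy.

For this step the coarser estimate, -19.3 kcal/mol, meets the computed value to the tenth.

By the class's median, -37.4 kcal/mol plus 18.7 kcal/mol, the estimate for this step is -18.7 kcal/mol: a gap of 0.6 kcal/mol to the computed -19.3 kcal/mol, inside the class's margin of 1.0 kcal/mol; here the coarser rule comes nearer.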